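`Clc1ccc([N:9]=[C:2]=[N:1]c2ccc(Cl)cc2)cc1.[O:8]=[CH:4][OH:3]`

The bonds to account for are N9-H3, C2-O8 and O3-H3, in the reaction `Clc1ccc([N:9]=[C:2]=[N:1]c2ccc(Cl)cc2)cc1.[O:8]=[CH:4][OH:3]>>Clc1ccc([NH:9]/[C:2](=[N:1]/c2ccc(Cl)cc2)[O:8][CH:4]=[O:3])cc1`. As drawn, from left to right, this step is an addition of a carboxylic acid to a carbodiimide over a ring of six, giving the O-acylisourea. The molecule on the left, `Clc1ccc([N:9]=[C:2]=[N:1]c2ccc(Cl)cc2)cc1`, is a diaryl carbodiimide: C2 is its central carbon, and N1 and N9 are its two nitrogens, each bearing a para-chlorophenyl group. The two nitrogens are equivalent as drawn, and the labels make N9 the one that takes the hydrogen. Its partner, `[O:8]=[CH:4][OH:3]`, is formic acid, with O8 as the carbonyl oxygen and O3 as the hydroxyl oxygen that carries H3. The product side holds one molecule, `[O:3]=[CH:4][O:8]/[C:2](=[N:1]\c1ccc(Cl)cc1)[NH:9]c1ccc(Cl)cc1`, which contains every atom of both partners. Two bonds are new there. N9-H3 forms, placing the acid's hydrogen on the nitrogen. C2-O8 forms, joining the acid's carbonyl oxygen to the central carbon of the carbodiimide. One bond is gone: O3-H3 breaks. N9-C2 drops to a single bond. Within the acid's carbon-oxygen framework the two oxygens exchange roles: O8-C4 drops to a single bond and C4-O3 rises to a double bond. O8 now bridges C2 and C4, and O3 is the carbonyl oxygen of the product. The two aryl groups no longer stand on equivalent nitrogens: one is on N9, which bears the former H3, and the other is on N1, which bears no hydrogen. The class is one in which two molecules become one; everything here is at B3LYP-D3(BJ)/def2-SVP in the gas phase, the geometries and harmonic frequencies too; each reaction energy is the difference between the separate, relaxed molecules of the two sides: what the product side has, less what the reactant side has; 298.15 K, every species an ideal gas at 1 atm; the entropy term means minus the temperature times the entropy of the product side less that of the reactant side, so lost entropy shows as a plus. The electronic reaction energy of this step, -18.6 kcal/mol, becomes -3.2 kcal/mol in free energy: the correction amounts to +15.4 kcal/mol. +13.2 kcal/mol is the entropy term by itself: two freely moving molecules have become one, which trades translation and rotation for vibration; the remaining +2.2 kcal/mol of the correction comes from zero-point energy and thermal enthalpy. Class aside, over 30,148 computed steps in which two molecules become one, none larger than 28 non-hydrogen atoms, the median correction is +18.1 kcal/mol, four in five from +16.0 kcal/mol to +19.8 kcal/mol; for a similar step of a class not counted here the rule by the count of molecules says: add 18.1 kcal/mol to its electronic reaction energy; margin 2.1 kcal/mol. That margin comes from the classes counted, most of them cycloadditions, and does not hold for every class: many steps that join two molecules add only about 15 kcal/mol. Within the class, over 71 counted steps, the correction has its median at +15.3 kcal/mol; +14.6 kcal/mol to +16.4 kcal/mol holds four of five; the step told here stands inside that range. Knowing the class sharpens the estimate: add 15.3 kcal/mol to the electronic reaction energy of a further step to reach the one in free energy, margin 1.1 kcal/mol, and at least four in five of the counted corrections lie that near the median; both margins are on the correction between the two kinds of energy, neither on the level's own error. Worked on this step, the rule by the count of molecules gives -0.5 kcal/mol; the calculation has -3.2 kcal/mol; the two lie 2.7 kcal/mol apart, outside the count's margin of 2.1 kcal/mol. The class's rule on this step: -18.6 kcal/mol plus 15.3 kcal/mol gives -3.3 kcal/mol, which lies 0.1 kcal/mol from the computed -3.2 kcal/mol, inside the class's margin of 1.1 kcal/mol; here the class's rule comes nearer.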